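Here is the structure: `n12c([c:4]([cH:1]cc1OC)[NH:5][C:7](=[O:3])[c:2]1c(Cl)cnc[c:8]1Cl)cc(C(F)(F)F)n2`. Begin at the methoxy group, which sits on a six-membered ring fused to a five-membered ring; the two rings share a nitrogen, and the five-membered ring carries a trifluoromethyl group. Walk round the six-membered ring through C1 to C4, step out to N5, which holds H5, and you reach C7, which holds O3 and joins C2 of a pyridine ring with a chlorine on each carbon beside C2. What happens here? No bond forms or breaks: this is a rotation about the carbon-nitrogen bond in an N-aryl amide. The axis is C7-N5: C7 carries the pyridine ring and N5 carries the bicycle. Behind both energies and geometries stands OrbMol v2, a neural network potential.

The forecaster had the kind of step, the drawing and a short note on the start, and no number. It took the start for the less favoured amide form, with H5 beside O3 and the bicycle facing the dichloropyridine ring, and judged that this form lay above the end form despite some face-to-face comfort between the two rings. Turning about C7-N5, it reasoned, broke the overlap of the nitrogen lone pair with the carbonyl, and the electron-poor, twisted pyridine ring gave C7 nothing, which made the carbonyl claim that pair strongly and pushed the barrier up. Against this, it noted that the lone pair also leaked into the aryl ring, which weakened the overlap in the ground state and helped the saddle. It pictured N5 going pyramidal at the saddle, and it counted the climb from a strained higher minimum as a shorter one. It settled on a barrier from this balance, and it had the C7-N5 axis stretching to near a single bond at the saddle.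

Turn now to what the calculation found. Which atom keeps O3 company? The side of O3 is held by H5 at the outset and by C4 at the finish. The torsion angle O3-C7-N5-H5 moves from about 0° at the outset to 67° at the top and to about 180° at the finish. At the top the torsion O3-C7-N5-C4 comes to -64°; it is about -175° at the outset and about 5° at the finish. At the top H5 and C4 straddle the carbonyl plane and lean toward O3. What does the axis do? C7-N5 is 1.36 Å at the outset, 1.43 Å at the top and 1.36 Å at the finish. The guess of 1.43 Å for the axis at the transition state met the computed value. The angle sum at N5 moves from 360° through about 340° at the top to 360°. C7-C2 is 1.51 Å at all three points. Does anything else move? The group joined through C4-N5 turns as well. The twist about C4-N5 (zero when flat) reads about 5° at the top, against about 85° at the outset and about 15° at the finish. The departure from flat about C7-C2 moves from about 80° at the outset to about 70° at the top and to about 80° at the finish.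

Now take the energies. The scale is gas-phase electronic energy, from the first minimum, unless said otherwise. The calculation shows a barrier of 17.6 kcal/mol in electronic energy. One initial conformer underlies the barrier. The guess for the barrier in electronic energy, 14.5 kcal/mol, turned out 3.1 kcal/mol too low. The same climb comes to a free energy barrier of 16.6 kcal/mol at 298 K and one atmosphere (Grimme's treatment of low modes). Only one of the two ways over the top was calculated. How do the two ends compare? The end lies at -0.3 kcal/mol in electronic energy against the start, which counts as level. In free energy at 298 K the end lies at -0.7 kcal/mol against the start. OrbMol v2 aims to copy ωB97M-V with def2-TZVPD.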